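Which bonds have to be made and broken in `COC(=O)[C:8](=[CH2:4])[CH2:2][N:3]=[N+:5]=[N-:7]>>COC(=O)[C:8]([CH2:4][N:7]=[N+:5]=[N-:3])=[CH2:2]`, and how high is the barrier?

The bond N7-C4 has to be made and the bond N3-C2 has to be broken. As drawn, from left to right, this step is a [3,3]-sigmatropic shift of an allylic azide (Winstein rearrangement). The molecules on the two sides of this step are the same, though atoms have changed places: the step is degenerate.

Start on the left of the drawing. C8 carries the ester group, a carbonyl carbon with a methoxy oxygen on it, and C8 is joined to two methylene carbons, C4 by a double bond and C2 by a single bond. C2 carries the azide chain through N3. The chain runs N3, N5, N7, with a formal positive charge on the central N5 and a formal negative charge on the terminal N7. The new bond joins two terminal atoms: N7 of the chain and C4 of the alkene.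

Now read the right of the drawing. C2-C8 rises to a double bond and C8-C4 drops to a single bond. C2 is now the terminal methylene of the alkene. C4 carries the azide chain through N7, and the chain runs N7, N5, N3, with the formal negative charge on the terminal N3.

All barriers rest on electronic energies from B3LYP-D3(BJ)/def2-SVP; nothing was optimised in a solvent model: the gas-phase geometries are kept, and the energy in such a model is computed on them as they are; each barrier stands above the reactant at its lowest located minimum. This step's barrier is 26.1 kcal/mol in the gas phase and 24.8 kcal/mol in a conductor-like polarizable continuum model of acetonitrile, and the shift is -1.3 kcal/mol. Looking at all 140 counted steps of this class, this change of medium moves the barrier by -1.7 kcal/mol in the median; -2.6 kcal/mol to -0.7 kcal/mol covers eight of ten steps; this step belongs to those counted and lies within that span. Where a further step of this class comes in, to get the barrier in the conductor-like model of acetonitrile, take 1.7 kcal/mol off the one in the gas phase, plus or minus 1.0 kcal/mol (so far does the span reach from its median); the margin tells how well the one medium's barrier can stand in for the other's, nothing on the continuum model's accuracy; the margin of this class is larger than half of its median shift (1.0 kcal/mol against 1.7 kcal/mol): in eight of ten counted steps the barrier shifts the same way, by -2.6 kcal/mol at one end and -0.7 kcal/mol at the other. This step's barrier by the rule is 26.1 kcal/mol less 1.7 kcal/mol, which is 24.4 kcal/mol, beside 24.8 kcal/mol computed in the conductor-like model of acetonitrile, and that leaves 0.4 kcal/mol, inside the margin; the barrier in the gas phase, left as it is, lies 1.3 kcal/mol from the value computed in the conductor-like model of acetonitrile.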